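In the diene `Cl/[CH:1]=[CH:3]\[CH:9]=[CH2:7]` a chlorine sits on the terminal carbon C1, while the other terminus, C7, is an unsubstituted methylene end. In the alkene `N#C/[CH:6]=[CH:5]/Cl` the cyano group stands on C6 and a chlorine on C5. The product `N#C[C@@H:6]1[CH2:7][CH:9]=[CH:3][C@H:1](Cl)[C@H:5]1Cl` is a six-membered ring. C7-C6 forms and C1-C5 forms, so the two chlorine-bearing carbons become neighbours. C7-C9, C3-C1 and C6-C5 each drop to a single bond, and C9-C3 rises to a double bond. At the transition state the reacting atoms form a ring of six atoms, and the approach is exo.

The forecaster reasoned that the cyano group pulls electrons out of the alkene and should make the climb easier than for a plain alkene. It reasoned that the chlorine on C5 would add a mild pull but would also crowd the closing C1-C5 contact. The chlorine on the diene was expected neither to help nor to hinder much, though the forecaster thought that it would make the reactive shape of the diene costlier to reach. For the reaction energy the forecaster argued that trading two pi bonds for two sigma bonds should release much energy, and it thought that the adjacent chlorines would take a little of this back.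

A convention comes before any energy: barriers are counted from the separated molecules; unless something else is named they are given in electronic energy, in the gas phase, at ωB97M-V/def2-TZVP//B3LYP-D3(BJ)/def2-SVP. For this saddle point the calculation gives a barrier of 25.6 kcal/mol in electronic energy above the separated molecules at ωB97M-V/def2-TZVP//B3LYP-D3(BJ)/def2-SVP in the gas phase. On the height of the climb, the blind forecast of 22.0 kcal/mol for the barrier in electronic energy above the separated molecules at ωB97M-V/def2-TZVP//B3LYP-D3(BJ)/def2-SVP in the gas phase was 3.6 kcal/mol too low. The blind forecast of -35.0 kcal/mol for the reaction energy in electronic energy between the separate, relaxed molecules of the two sides at ωB97M-V/def2-TZVP//B3LYP-D3(BJ)/def2-SVP in the gas phase was 11.1 kcal/mol too high.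

The same saddle point carries other numbers once the kind of energy is changed. With the vibrations at rest included, going from electronic energy to electronic energy with zero-point energy at B3LYP-D3(BJ)/def2-SVP in the gas phase raises the barrier, counted from the separated molecules, by 1.6 kcal/mol. The enthalpy of activation is the difference in heat content between the transition state and the starting molecules, thermal terms included. Here going from electronic energy to enthalpy at B3LYP-D3(BJ)/def2-SVP in the gas phase moves the barrier, counted from the separated molecules, by 0.7 kcal/mol, which counts as about the same. The next kind is the free energy, where the computed value is a barrier of 40.7 kcal/mol in free energy (harmonic, 1 atm) above the separated molecules at ωB97M-V/def2-TZVP//B3LYP-D3(BJ)/def2-SVP in the gas phase. Treating the low modes differently leaves a barrier of 41.1 kcal/mol in free energy (low modes after Grimme, 1 atm) above the separated molecules at ωB97M-V/def2-TZVP//B3LYP-D3(BJ)/def2-SVP in the gas phase. Changing the standard state as well yields a barrier of 39.2 kcal/mol in free energy (low modes after Grimme, 1 M) above the separated molecules at ωB97M-V/def2-TZVP//B3LYP-D3(BJ)/def2-SVP in the gas phase.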